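The bonds to be made in `CC[C:5]#[N+:6][CH2-:1].C1[CH:8]=[CH:2]1>>CC[C:5]1=[N:6][CH2:1][C@@H:2]2C[C@H:8]12` are C5-C8 and C1-C2, and C8-C2 drops to a single bond in the same step. No bond breaks outright: every atom of the two partners reappears in the product. One partner, `[CH2-:1][N+:6]#[C:5]CC`, is a nitrile ylide, a chain of three heavy atoms running C5, N6, C1. C5 carries the ethyl group and a triple bond to nitrogen. N6 bears a formal positive charge, and C1, a methylene end, bears a formal negative charge, so the molecule is neutral overall. The other partner, `[CH:2]1=[CH:8]C1`, is cyclopropene: a three-membered ring in which C2 and C8 share the double bond and the third ring atom is a methylene group. The labels pair the ends of the chain with the ends of that double bond: C1 with C2, and C5 with C8. A three-atom unit thus adds across a two-atom unit, and the atoms C5, N6, C1, C2 and C8 make up a five-membered ring in the product `CC[C:5]1=[N:6][CH2:1][C@@H:2]2C[C@H:8]12`. That ring shares the edge C8-C2 with the three-membered ring, which survives as a saturated ring. In the product, C5 still carries the ethyl group and now has a double bond to nitrogen, and C1 is a methylene group linking nitrogen to C2. Both formal charges are gone. C2 and C8 each keep one hydrogen and are drawn as stereocentres. Counted over the drawn structures, two pi bonds give way to two sigma bonds.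

Each number in a solvent rests on single points at the gas-phase geometries, in electronic energy at B3LYP-D3(BJ)/def2-SVP, and is set against the gas phase; the barrier is counted from the complex of the two partners; up to 0.5 kcal/mol counts as about the same. The calculation finds a barrier of 2.9 kcal/mol in the gas phase. The conductor-like model raises the barrier by 0.4 kcal/mol in acetonitrile and raises it by 0.2 kcal/mol in toluene: both count as about the same as in the gas phase. SMD raises the barrier by 0.6 kcal/mol in acetonitrile and raises it by 0.4 kcal/mol in toluene: the second counts as about the same as in the gas phase. The conductor-like model and SMD lie within 0.5 kcal/mol of each other in the barrier, for each solvent. By charge is meant the IAO charge. The labelled atoms are C1, the methylene carbon of the ylide, N6 and C5, its nitrogen and its ethyl-bearing carbon, and C2 and C8, the two double-bonded carbons of the cyclopropene; at them C5-C8 and C1-C2 form and C8-C2 drops to a single bond. Signs aside, the labelled atoms bear about as much charge at the transition state as at the reactant end of the path: within 0.10 e. In every 100 of the 8,461 steps computed alike whose labelled atoms bear about as much charge, signs aside, at the transition state, within 0.10 e, acetonitrile in the conductor-like model lowers the barrier in 54, raises it in 13 and leaves it about the same in 33: this step belongs to the 33 with about the same barrier; in SMD acetonitrile raises this step's barrier.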